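In `c1c2c(c(c(=O)[nH]c2ccc1Cl)[C@H](CC=C)[C:6](=O)[O-:5])-c1ccccc1.c1cc(F)ccc1[CH2:9][Br:2]>>O=[C:6]([O:5][CH2:9]c1ccc(F)cc1)[C@@H](CC=C)c1c(-c2ccccc2)c2c([nH]c1=O)ccc(c2)Cl.[Br-:2]`, the substrate carries a carboxylate group. O5 bears the negative charge as drawn and is bonded to C6, which also bears a doubly bonded oxygen. C6 is attached to a stereocentre that holds an allyl group and a chlorinated, phenyl-substituted bicyclic ring. In the fluorobenzyl bromide, C9 is a methylene carbon between Br2 and a para-fluorophenyl ring. One bond forms, O5-C9, and one breaks, C9-Br2.

The change drawn is a halide displacement at carbon by a carboxylate.

The forecaster thought that O5 would be a fairly strong nucleophile, although its charge should be shared over two oxygens. The forecaster reasoned that overlap of the ring's pi system with C9 should lower the barrier relative to a simple alkyl bromide. Bromide should be a good leaving group and a much weaker base than the carboxylate, so the step should be clearly exergonic. The forecaster inferred that the transition state should be fairly early, with both partial bonds somewhat long. The forecaster expected a clearly stretched carbon-bromine bond, while the carbon-oxygen bond should remain well beyond its final length. The forecaster assumed that the partners would be well bound before reaction, and it reasoned that the loss of this binding would count against the step. The free energy barrier was thought to be close to the electronic one.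

The source of both geometries and energies is OrbMol v2 (a neural network potential). The zero is the complex of the two partners, with gas-phase free energy (Grimme's treatment of low modes, at 298 K and 1 atm), if nothing else is said.

Two lengths frame the question: the optimised structures carry C9-Br2 at 1.98 Å in the path's first minimum and O5-C9 at 1.45 Å at the product end. The structure in between has 2.11 Å for O5-C9 and 2.43 Å for C9-Br2 at the transition state. The guess of 2.05 Å for O5-C9 is 0.06 Å shorter than the calculated value. The guess of 2.40 Å for C9-Br2 is 0.03 Å shorter than the calculated value. Around C9 the calculation gives an angle O5-C9-Br2 of 162° in the transition state.

How far have the bonds changed? Charges and Wiberg bond orders are those of GFN2-xTB. The reacting centre carries a bond order of 0.26 for O5-C9 at the transition state and a bond order of 0.52 for C9-Br2. The carboxylate group contributes a bond order of 1.41 for C6-O5.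

Which partner gives electrons? The substrate has given up charge at the saddle point, and the fluorobenzyl bromide has taken up charge at the saddle point.

How high is the step? The calculation assigns it a 13.1 kcal/mol barrier. The blind forecast of 13.0 kcal/mol for the barrier lies 0.1 kcal/mol under the calculated value. The path began from a single starting conformer. The potential was trained to match ωB97M-V in def2-TZVPD.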